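Notes to self on the methyl and hydrogen transfer from an imine to diimide. The forecaster pictured a group transfer through a cyclic arrangement, like a diimide hydrogen delivery run the other way round. The forecaster thought that the decisive point was the methyl group taking the place of a second hydrogen. It reasoned that a hydrogen would shuttle across such a ring at small cost, whereas a methyl carbon should have to pass through a flattened shape bridged between its old and its new neighbour. The forecaster judged the carbon-carbon bond to be strong and nonpolar, so it expected no electrostatic help in loosening it. The forecaster argued that the hydrogen could not run off on its own, since that would build up separated charge. On all this the forecaster expected a barrier beyond thermal reach. For the geometry, the forecaster expected the migrating carbon to sit roughly midway, with the new bond to nitrogen longer than a finished single bond. The forecaster thought the hydrogen transfer should be the easier and somewhat more advanced of the two, so it expected a clearly stretched nitrogen-hydrogen bond on the imine side. The forecaster reasoned that the bonds traded would roughly balance, so that the transition state should lie near the middle of the path.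

Now the structures, for bookkeeping. The whole step is `C[C:8](=[NH:3])[CH3:6].[H]/[N:9]=[N:7]\[H]>>[NH2:9][NH:7][CH3:6].C[C:8]#[N:3]`. To fix the names: partner A is `C[C:8]([CH3:6])=[NH:3]`, which bears H3, N3, C6 and C8, and partner B is `[H]/[N:9]=[N:7]\[H]`, which bears N7 and N9. Reading the drawing: C6-N7 and H3-N9 form, while C6-C8 and N3-H3 break. C8-N3 rises to a triple bond and N7-N9 drops to a single bond. The products are `CNN` and `CC#N`. At the transition state the reacting atoms form a ring of six atoms.

Geometry comes next, starting with the carbon side. The optimised saddle point has a C6-N7 distance of 1.88 Å at the transition state, against a C6-N7 distance of 1.45 Å at the product end of the path. On that length, the blind forecast of 2.05 Å for C6-N7 at the transition state is 0.17 Å longer than the calculated value. The bond that C6 leaves starts from a C6-C8 distance of 1.51 Å at the reactant end of the path and the saddle point shows a C6-C8 distance of 2.15 Å at the transition state.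

Then the hydrogen side. The path starts from an N3-H3 distance of 1.03 Å at the reactant end of the path, and the saddle point has an N3-H3 distance of 1.08 Å at the transition state. The forecast of 1.30 Å for N3-H3 is 0.22 Å longer than the calculated value. The contact to the receiving nitrogen is an H3-N9 distance of 1.66 Å, to be set beside an H3-N9 distance of 1.03 Å at the product end of the path.

What does the step cost? Convention, stated once: the level is ωB97M-V/def2-TZVP//B3LYP-D3(BJ)/def2-SVP in the gas phase and the energies are given in electronic energy, unless something else is named; a barrier is counted from the complex of the two partners. It helps to see where the energy goes, partner by partner. The calculation assigns 68.7 kcal/mol of electronic energy to distort partner A into its transition-state shape at B3LYP-D3(BJ)/def2-SVP in the gas phase. For the other molecule it is 3.8 kcal/mol of electronic energy to distort partner B into its transition-state shape at B3LYP-D3(BJ)/def2-SVP in the gas phase. Between them there is an electronic interaction energy of -0.3 kcal/mol between the two distorted partners at the transition state at B3LYP-D3(BJ)/def2-SVP in the gas phase. These belong with a 72.3 kcal/mol barrier in electronic energy above the separated molecules at B3LYP-D3(BJ)/def2-SVP in the gas phase. The number I want to remember is a 93.0 kcal/mol barrier in electronic energy above the complex of the two partners at ωB97M-V/def2-TZVP//B3LYP-D3(BJ)/def2-SVP in the gas phase. As for the height, the blind forecast of 65.0 kcal/mol for the barrier in electronic energy above the complex of the two partners at ωB97M-V/def2-TZVP//B3LYP-D3(BJ)/def2-SVP in the gas phase lies 28.0 kcal/mol under the calculated value. For the two ends, the computed path has a reaction energy of -7.9 kcal/mol in electronic energy between the minima at the two ends of the path at ωB97M-V/def2-TZVP//B3LYP-D3(BJ)/def2-SVP in the gas phase.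

Last question: how far along do the bonds stand at the saddle point? Definitions for this part: charges are IAO charges and bond orders are Wiberg bond orders in the IAO basis, at B3LYP-D3(BJ)/def2-SVP. On the carbon side, C6-C8 stands at 62% of its change in bond order at the transition state, and C6-N7 stands at 53% of its change in bond order. On the hydrogen side, N3-H3 stands at 20% of its change in bond order, and H3-N9 stands at 17% of its change in bond order. Across the two sides, at the transition state, C6-C8 is further along than N3-H3, and at the transition state, H3-N9 is less advanced than C6-N7. The blind forecast that the hydrogen transfer would be more advanced than the methyl transfer does not hold. Along the whole path the sequence is this: along the path C6-C8 changes before H3-N9, and along the path C6-N7 changes before N3-H3. The path has a single stage. Over the set, the four forming and breaking bonds have made 38% of their change in bond order on average at the transition state. Concerning the place of the saddle point on the path, the blind forecast that the transition state would be central does not hold: the saddle point is early.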